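`FC(F)(F)[C:8]#[N+:4][O-:2].CC[C:3](C)=[CH2:5]`

Two bonds have to be made: C8-C5 forms and O2-C3 forms. No bond of the drawn structures is given up altogether. The partners are `FC(F)(F)[C:8]#[N+:4][O-:2]`, in which the trifluoromethyl group sits on C8 and the chain C8, N4, O2 carries a formal positive charge on N4 and a formal negative charge on O2, and `CC[C:3](C)=[CH2:5]`, whose double bond joins the methylene end C5 to C3, the carbon that bears a methyl and an ethyl group. The whole change reads `FC(F)(F)[C:8]#[N+:4][O-:2].CC[C:3](C)=[CH2:5]>>CC[C@@:3]1(C)[O:2][N:4]=[C:8](C(F)(F)F)[CH2:5]1`. In the product `CC[C@@:3]1(C)[O:2][N:4]=[C:8](C(F)(F)F)[CH2:5]1` a ring of five atoms has closed. In it C3 is bound to O2 and C5 is bound to C8, and the formal charges are gone. The triple bond C8-N4 drops to a double bond. The double bond C5-C3 drops to a single bond. The reacting atoms O2, N4, C8, C5 and C3 form a ring of five atoms at the transition state.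

The drawing leaves several things open. Do the two new bonds change along the path one by one, and which comes when? Where on the path does the transition state lie? How high is the barrier? How much of each new bond is present at a given point of the path?

Some conventions are needed to follow the path. For the bookkeeping of the bonds, the charges are IAO charges and the bond orders are of Wiberg's kind, in the IAO basis. For the energies, energies are given in electronic energy at B3LYP-D3(BJ)/def2-SVP in the gas phase, unless something else is named, and a barrier is counted from the complex of the two partners.

The path is followed from the reactant end, and the place to look is the pair of gaps that have to close, the one between C8 and C5 and the one between O2 and C3. Near the top of the profile, 25% into the stretch of the path in which the bonds change, the electronic energy at B3LYP-D3(BJ)/def2-SVP in the gas phase stands at 11.2 kcal/mol above the complex of the two partners; C8-C5 is 2.20 Å long (bond order 0.28), O2-C3 is 2.61 Å long (0.15). As to the saddle point itself, the transition state lies at 23% of the stretch of the path in which the bonds change. Its height is found by the calculation to be an 11.3 kcal/mol barrier in electronic energy above the complex of the two partners at B3LYP-D3(BJ)/def2-SVP in the gas phase. A single-point energy on the same geometry yields a 14.1 kcal/mol barrier in electronic energy above the complex of the two partners at ωB97M-V/def2-TZVP//B3LYP-D3(BJ)/def2-SVP in the gas phase.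

Beyond the top, the thing to watch is again the two gaps, now close to the product end of the path. The ring atoms stand there in the connectivity of the drawn product, and the question is what length and what bond order each of the two new links has reached. In the computed path, 98% into the stretch of the path in which the bonds change, the electronic energy at B3LYP-D3(BJ)/def2-SVP in the gas phase stands at 38.2 kcal/mol below the complex of the two partners; C8-C5 is 1.52 Å long (bond order 0.99), O2-C3 is 1.67 Å long (0.78).

There remains the question of sequence between the carbon-carbon link and the carbon-oxygen link. The computed bond orders, followed along the whole stretch, settle it: along the path C8-C5 changes before O2-C3.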